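Question: in the step `COC(=O)[C:1]1=[CH:9][C@H:4]2[C@H](C(F)(F)C(F)(F)F)C[C@@H:3]1[O:6][C:5]2=O>>COC(=O)[C:1]1=[CH:3]C[C@@H](C(F)(F)C(F)(F)F)[CH:4]=[CH:9]1.O=[C:5]=[O:6]`, read from left to right, which bonds are gone, which are new, and what sits at the reacting atoms?

The step drawn here, read from left to right, is a retro-Diels-Alder loss of carbon dioxide from the bicyclic adduct of a 2-pyrone and an alkene.

C3 and C4 are the bridgehead carbons of the reactant, each bearing one hydrogen, and three two-atom bridges join them. One bridge is made of C1 and C9, doubly bonded to each other: C1, attached to C3, carries the methyl ester group, and C9, attached to C4, carries one hydrogen. Another bridge is the lactone link: O6 stands on C3, C5 stands on C4, and C5 bears a carbonyl oxygen beside O6. The remaining bridge consists of a methylene carbon on C3 and, on C4, a carbon that bears the pentafluoroethyl group and one hydrogen.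

On the right stand two separate molecules. One is carbon dioxide, built from C5, O6 and the carbonyl oxygen of the lactone. The other is a methyl ester of a cyclohexadiene, a six-membered carbon ring that also carries the pentafluoroethyl group. Two bonds break, C4-C5 and C3-O6, and no bond joins two atoms that were apart in the reactant. C4-C9 rises to a double bond. C1-C3 rises to a double bond. C9-C1 drops to a single bond. O6-C5 rises to a double bond.

The energies are electronic, in the gas phase; each reaction energy is taken between the separate, relaxed molecules of the two sides; one set of geometries, optimised at B3LYP-D3(BJ)/def2-SVP, serves both levels. This step's reaction energy reads -3.3 kcal/mol at B3LYP-D3(BJ)/def2-SVP and -3.1 kcal/mol at ωB97M-V/def2-TZVP, a shift of +0.2 kcal/mol. Over 384 counted steps of this class, the same change of level shifts the reaction energy by +1.5 kcal/mol in the median, by +0.7 kcal/mol to +2.7 kcal/mol in eight of ten; among those counted, this step lies under that span. For a further step of this class, its reaction energy at B3LYP-D3(BJ)/def2-SVP plus 1.5 kcal/mol stands for the one at ωB97M-V/def2-TZVP; the margin is 1.2 kcal/mol (how far the span above reaches from its median); what the margin covers is the shift's spread among the counted steps, not the error of either level. This step by the rule: -3.3 kcal/mol plus 1.5 kcal/mol comes to -1.8 kcal/mol, where ωB97M-V/def2-TZVP gives -3.1 kcal/mol, a gap of 1.3 kcal/mol, outside the margin.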